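The 4-nitrophenyl member `O=[N+]([O-])c1ccc([C:3]2=[CH:9][CH2:5][CH:8]=[CH:10][CH2:6]2)cc1` carries its aryl group on C3, and the fluoro member `F[C:3]1=[CH:9][CH2:5][CH:8]=[CH:10][CH2:6]1` carries a fluorine on the same carbon. Each reactant is a six-membered ring with two double bonds, C9-C3 and C10-C8. Between these lie two saturated carbons, C5 and C6, and each gives up one hydrogen: H5-C5 breaks, C6-H6 breaks and H5-H6 forms. C3 is bonded to C6, so the varied group stands next to a carbon that loses a hydrogen and belongs to none of the three forming and breaking bonds.

What should such a group do to the barrier? The forecaster reasoned that neither group would act directly on the reacting bonds. It expected each group to work through the delocalized ring of the transition state. The forecaster reasoned that the 4-nitrophenyl group would conjugate with one double bond in the reactant and with the whole delocalized ring at the transition state. That should stabilize the transition state somewhat more than the reactant. The forecaster thought that the fluoro group would have little to offer and would stay close to the unsubstituted ring. The forecaster concluded that the 4-nitrophenyl member would have the lower barrier, and it guessed a size for the gap.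

Barriers are counted from the reactant at its lowest located minimum; unless something else is named they are given in electronic energy, in the gas phase, at ωB97M-V/def2-TZVP//B3LYP-D3(BJ)/def2-SVP. On the order of the two members, the blind forecast that the 4-nitrophenyl member would have the lower barrier holds: the barrier in electronic energy above the reactant at its lowest located minimum at ωB97M-V/def2-TZVP//B3LYP-D3(BJ)/def2-SVP in the gas phase for the fluoro member, 53.7 kcal/mol, is higher than that for the 4-nitrophenyl member, 49.5 kcal/mol.

How wide is the gap? In the calculation, the barrier in electronic energy above the reactant at its lowest located minimum at ωB97M-V/def2-TZVP//B3LYP-D3(BJ)/def2-SVP in the gas phase of the 4-nitrophenyl member lies 4.2 kcal/mol below that of the fluoro member. The blind forecast of 1.5 kcal/mol for the gap by which the 4-nitrophenyl member would lie below the other, both barriers taken in electronic energy above the reactant at its lowest located minimum at ωB97M-V/def2-TZVP//B3LYP-D3(BJ)/def2-SVP in the gas phase, came out 2.7 kcal/mol too small.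

What do the two transition states look like? Bond orders are Wiberg bond orders in the IAO basis, at B3LYP-D3(BJ)/def2-SVP. C6-H6 stands beside the group, and H5-C5 lies across the ring. Does either of these two run ahead of the other? At the transition state of the fluoro member, C6-H6 and H5-C5 are about equally far along, and at the transition state of the 4-nitrophenyl member, H5-C5 and C6-H6 are about equally far along.

And with H5-H6 brought in, how do the members compare? Set side by side, the two members are about the same in the mean share of their change in bond order that the three forming and breaking bonds have made, the share of its change in bond order that H5-H6 has made, the share of its change in bond order that H5-C5 has made, the share of its change in bond order that C6-H6 has made and the synchronicity, all at the transition state. On the position along the path, the transition state is central in both members.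

Where does each step end? The 4-nitrophenyl member arrives at `O=[N+]([O-])c1ccc(-c2ccccc2)cc1` and the fluoro member at `Fc1ccccc1`, each with a free hydrogen molecule beside it. Between the two sides of the step, the reaction energy in electronic energy between the separate, relaxed molecules of the two sides at ωB97M-V/def2-TZVP//B3LYP-D3(BJ)/def2-SVP in the gas phase for the fluoro member, 2.4 kcal/mol, is higher than that for the 4-nitrophenyl member, 0.8 kcal/mol.

And the barriers from the method that gave the geometries? The barrier in electronic energy above the reactant at its lowest located minimum at B3LYP-D3(BJ)/def2-SVP in the gas phase for the fluoro member, 50.2 kcal/mol, is higher than that for the 4-nitrophenyl member, 46.2 kcal/mol.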